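Which groups sit on the reacting atoms of `C[Si:5](C)(C)[N:8](c1ccc(Cl)cc1)[CH:6]=[O:7]>>C[Si:5](C)(C)[O:7]/[CH:6]=[N:8]/c1ccc(Cl)cc1`? Si5 carries three methyl groups, and its fourth bond runs to N8. N8 is the nitrogen of a formamide: besides Si5 it bears the formyl carbon C6 and a phenyl ring. That ring has a chlorine on the carbon para to the one bonded to N8. C6 carries one hydrogen, and O7 is bonded to C6 alone, by a double bond.

As drawn, from left to right, this step is a 1,3-shift of a silyl group from nitrogen to oxygen.

Which atoms does the change touch? Four are involved: Si5, N8, C6 and O7. N8, C6 and O7 form a chain, with Si5 attached at the nitrogen end. The three methyl groups, the hydrogen on C6 and the chlorinated ring have the same neighbours on both sides of the arrow. Both structures are drawn neutral, with no formal charge on any atom.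

Which bonds change? Si5-N8 breaks, and Si5-O7 forms. N8-C6 rises to a double bond, and C6-O7 drops to a single bond. One bond is lost and one is new, and the other two change their order as drawn.

What does each reacting atom bear in the product `C[Si:5](C)(C)[O:7]/[CH:6]=[N:8]/c1ccc(Cl)cc1`? Si5 has its three methyl groups and now O7. O7 now has two single bonds, one to Si5 and one to C6. N8 now bears only the chlorinated ring and C6. C6 has its hydrogen, a single bond to oxygen and a double bond to nitrogen.

Electronic energies in the gas phase, barriers from the reactant at its lowest located minimum; both levels on geometries from B3LYP-D3(BJ)/def2-SVP.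

The barrier of this step: 20.5 kcal/mol at B3LYP-D3(BJ)/def2-SVP; 18.6 kcal/mol at ωB97M-V/def2-TZVP; the move, -1.9 kcal/mol.

The 92 steps of its class computed alike show -2.1 kcal/mol in the median for that change, eight of ten between -3.6 kcal/mol and -1.5 kcal/mol: this step lies inside that span.

For a next step of this class computed alike: add the class's median to the barrier at B3LYP-D3(BJ)/def2-SVP and allow for 1.5 kcal/mol: in eight of ten or more of these steps the sum lay that near the barrier at ωB97M-V/def2-TZVP.

On this step itself 20.5 kcal/mol with the median added gives 18.4 kcal/mol, 0.2 kcal/mol from the 18.6 kcal/mol at ωB97M-V/def2-TZVP: within that allowance; without the median added the miss is 1.9 kcal/mol; this step is itself among the 92 steps counted.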